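The ring in which the bonds change is to be read from the reaction as drawn: `COC(=O)C[N+:2](=[CH2:8])[O-:5].COC(OC)[C:4]#[CH:9]>>COC(=O)C[N:2]1[CH2:8][C:4](C(OC)OC)=[CH:9][O:5]1`. At the saddle point the reacting atoms form a ring of five atoms: C8, N2 and O5 from one molecule, C4 and C9 from the other. As drawn, from left to right, this step is a 1,3-dipolar cycloaddition of a nitrone to an alkyne.

Which bonds are new? C8-C4 forms, joining the methylene end C8 to C4, the alkyne carbon that bears the dimethoxymethyl group. O5-C9 forms in the same step, joining the oxygen to the terminal alkyne carbon. Two bonds form, then, and the drawing also changes the bonds between them. C8-N2 drops to a single bond. C4-C9 is drawn triple among the reactants and double in the product. The ester side chain on N2 stands outside the ring of reacting atoms.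

Where do the structures come from? The saddle point and the minima on both sides were optimised at B3LYP-D3(BJ)/def2-SVP, and every other level here is a single point on those geometries. Two questions are open. How high is the barrier at the geometry's own level? How far does that number differ at the other levels?

Energies are given in electronic energy at B3LYP-D3(BJ)/def2-SVP in the gas phase and a barrier is counted from the separated molecules, unless something else is named. For this step the calculation finds a 1.7 kcal/mol barrier above the separated molecules, in electronic energy at B3LYP-D3(BJ)/def2-SVP in the gas phase.

What does a second starting point do to that number? The two partners can also start from their complex, and from there the step has a 13.1 kcal/mol barrier above the complex of the two partners, in electronic energy at B3LYP-D3(BJ)/def2-SVP in the gas phase. Counted from the complex of the two partners the barrier in electronic energy at B3LYP-D3(BJ)/def2-SVP in the gas phase is 11.4 kcal/mol higher than counted from the separated molecules. One caution: in a basis of this size each partner borrows the other's basis functions once the two are close, which lowers the complex and the transition state by a few kcal/mol against the separated molecules (basis-set superposition).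

And the two ends of the step? Between them the calculation places a reaction energy of -59.1 kcal/mol between the separate, relaxed molecules of the two sides, in electronic energy at B3LYP-D3(BJ)/def2-SVP in the gas phase.

What becomes of these numbers when the geometries stay as they are and the energy comes from another level? Take M06-2X/6-31G(d) next. The saddle point now stands at a 3.5 kcal/mol barrier above the separated molecules, in electronic energy at M06-2X/6-31G(d)//B3LYP-D3(BJ)/def2-SVP in the gas phase. For the two ends of the step, the same single points give a reaction energy of -65.6 kcal/mol between the separate, relaxed molecules of the two sides, in electronic energy at M06-2X/6-31G(d)//B3LYP-D3(BJ)/def2-SVP in the gas phase. Set against B3LYP-D3(BJ)/def2-SVP, M06-2X/6-31G(d)//B3LYP-D3(BJ)/def2-SVP raises the barrier, counted from the separated molecules, by 1.8 kcal/mol; both barriers are in electronic energy in the gas phase.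

One more level remains, and on the same structures the step has a 4.9 kcal/mol barrier above the separated molecules, in electronic energy at ωB97X-D/def2-SVP//B3LYP-D3(BJ)/def2-SVP in the gas phase. Its two ends carry a reaction energy of -63.8 kcal/mol between the separate, relaxed molecules of the two sides, in electronic energy at ωB97X-D/def2-SVP//B3LYP-D3(BJ)/def2-SVP in the gas phase. Set against B3LYP-D3(BJ)/def2-SVP, ωB97X-D/def2-SVP//B3LYP-D3(BJ)/def2-SVP raises the barrier, counted from the separated molecules, by 3.2 kcal/mol; both barriers are in electronic energy in the gas phase. Outside that comparison, ωB97M-V/def2-TZVP, which benchmarks usually find more accurate, gives this step a barrier of 7.9 kcal/mol above the separated molecules and a reaction energy of -57.7 kcal/mol on the same geometries.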